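In the reaction `COC/[C:8]([CH:7]=[CH2:6])=[CH:2]/[C:5](C)=[C:1]=O>>COC[C:8]1=[CH:7][CH2:6][C:1](=O)[C:5](C)=[CH:2]1`, a methyl group sits on C5, next to the ketene carbon C1, and a methoxymethyl group sits on C8, the inner carbon of the diene chain. As drawn, from left to right, this step is a six-electron ring closure of a dienylketene to a cyclohexa-2,4-dienone.

What links the two reacting ends in the open molecule? C1 is the central carbon of the ketene, double-bonded to oxygen and to C5. C5 is joined by a single bond to C2, a carbon with one hydrogen. C2 is double-bonded to C8, and C8 carries a vinyl group, C7 bearing one hydrogen and C6 being the terminal methylene. The reacting ends are therefore C1 and C6.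

Which bonds change? C1-C6 forms. C5-C2 rises to a double bond, and C8-C7 rises to a double bond. C1-C5, C2-C8 and C7-C6 each drop to a single bond.

What is new in the product? It has a ring of six carbon atoms, closed by C1-C6. C1 is now a ketone carbon, and C6 is a ring methylene with two hydrogens.

Gas phase, electronic energies, barriers from the reactant at its lowest located minimum; the geometries come from B3LYP-D3(BJ)/def2-SVP. The barrier of this step: 12.9 kcal/mol at M06-2X/def2-TZVP; 12.3 kcal/mol at ωB97M-V/def2-TZVP; the move, -0.6 kcal/mol. In its class, 115 steps computed alike, the same change comes to -0.7 kcal/mol in the median and to between -1.1 kcal/mol and -0.4 kcal/mol in eight of ten: this step lies inside that span. The barrier at ωB97M-V/def2-TZVP of a next step computed alike is estimated by its barrier at M06-2X/def2-TZVP with the class's median added, give or take 0.4 kcal/mol: of the steps counted, eight of ten or more bear that out. Left as it stands, this step's 12.9 kcal/mol at M06-2X/def2-TZVP lies 0.6 kcal/mol from its barrier at ωB97M-V/def2-TZVP; the sum with the median, 12.2 kcal/mol, is 0.1 kcal/mol off, within the allowance. This step belongs to the 115 steps counted.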